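`c1cncc([C:5](/[CH:3]=[CH:7]\[CH:1]=[CH2:2])=[CH2:6])c1>>c1cncc([C:5]2=[CH:3][CH:7]=[CH:1][CH2:2][CH2:6]2)c1`

`c1ccc(O[C:5](/[CH:3]=[CH:7]\[CH:1]=[CH2:2])=[CH2:6])cc1>>c1ccc(O[C:5]2=[CH:3][CH:7]=[CH:1][CH2:2][CH2:6]2)cc1`

The pair shown is made of two reactions of a single class: from left to right as drawn, a 6 pi electrocyclic ring closure each time.

The single change between the two structures is the group on C5. The 3-pyridyl member carries a pyridine ring, bound to C5 through a ring carbon, and one further ring carbon separates that atom from the ring nitrogen. The phenoxy member carries an oxygen atom on C5, and a benzene ring stands on that oxygen. On the left-hand side of each reaction stands an open chain of six carbon atoms, running C6, C5, C3, C7, C1, C2. On the right-hand side stands a six-membered carbon ring with two ring double bonds. The new bond C2-C6 joins the two ends of the chain and closes that ring. C1-C7 and C3-C5 each rises to a double bond. The double bonds C2-C1, C7-C3 and C5-C6 of the left-hand side are gone: each drops to a single bond. In both members and on both sides the group stands on C5, itself an atom whose bonds change, and C5 is next to C6, the atom that takes up the new ring bond to C2.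

Reaction energies are ranked with their signs, the more negative being the lower, and not ranked at 1.0 kcal/mol or less apart; both reaction energies are defined alike: the difference between the reactant and the product, each at its lowest located minimum, with the left-hand side subtracted; the same structures, those optimised in the gas phase, are used in both media; the reaction energies compared are electronic ones, from the single level B3LYP-D3(BJ)/def2-SVP.

For the reaction energy in the gas phase the calculation returns -21.6 kcal/mol for the 3-pyridyl member and -19.0 kcal/mol for the phenoxy member; the difference comes to 2.6 kcal/mol, and the lower value belongs to the 3-pyridyl member.

Taken in a conductor-like polarizable continuum model of acetonitrile, the reaction energy is -21.5 kcal/mol in the 3-pyridyl member's case and -18.7 kcal/mol in the phenoxy member's: the 3-pyridyl member is lower in reaction energy by 2.8 kcal/mol.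

The difference, the phenoxy member's reaction energy less the 3-pyridyl member's, is itself a reaction energy: that of a formal exchange, the phenoxy member's reaction run forwards and the 3-pyridyl member's run backwards.

Between the gas phase and the conductor-like model of acetonitrile the shifts in reaction energy are +0.1 kcal/mol for the 3-pyridyl member, +0.3 kcal/mol for the phenoxy member; that takes the difference from +2.6 kcal/mol to +2.8 kcal/mol: a change of 0.2 kcal/mol.

From 88 reactions of this class 108 pairs were formed and counted: by size, reaction energies shift by 0.4 kcal/mol in the median and differences change by 0.2 kcal/mol; eight in ten differences change by no more than 0.6 kcal/mol; a lower member can be named in the gas phase in 81 pairs: in the conductor-like model of acetonitrile the same member is lower in 73, the other in none, and the call is too close in 8; that count includes this pair.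

Given a further pair from this class, take the difference as it stands in the gas phase and use that value in the conductor-like model of acetonitrile: eight pairs out of ten stay within 0.6 kcal/mol; in 73 of the 81 ranked pairs the lower member stays the same; single reaction energies are shifted at least twice as much, 0.4 kcal/mol against 0.2 kcal/mol in the median; the accuracy of the continuum model is not what these counts test.

This pair: a change of 0.2 kcal/mol in the difference, within the 0.6 kcal/mol that covers eight pairs in ten; in the gas phase as in the conductor-like model of acetonitrile, the lower reaction energy belongs to the 3-pyridyl member.

How often such an estimate holds was counted on some computed cases of the class; for further cases it may hold less often.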